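Formyl member: `[CH:5]#[N+:9][CH2-:3].C[C:4](C=O)=[CH2:6]>>C[C@:4]1(C=O)[CH2:3][N:9]=[CH:5][CH2:6]1`

Cyclopropyl member: `[CH:5]#[N+:9][CH2-:3].C[C:4](C1CC1)=[CH2:6]>>C[C@@:4]1(C2CC2)[CH2:3][N:9]=[CH:5][CH2:6]1`

The pair shown is made of two reactions of a single class: from left to right as drawn, a 1,3-dipolar cycloaddition of a nitrile ylide to an alkene each time.

Same in both: the ylide on the left, `[CH:5]#[N+:9][CH2-:3]`, with C5 triple-bonded to N9, a plus charge on N9 and a minus charge on C3. Its partner on the left-hand side is an alkene: `C[C:4](C=O)=[CH2:6]` in the formyl member, `C[C:4](C1CC1)=[CH2:6]` in the cyclopropyl member. C6 is the methylene end of each, C4 the substituted end. The right-hand side is a single neutral molecule, `C[C@:4]1(C=O)[CH2:3][N:9]=[CH:5][CH2:6]1` for the formyl member and `C[C@@:4]1(C2CC2)[CH2:3][N:9]=[CH:5][CH2:6]1` for the cyclopropyl member, each with a five-membered ring running C4, C3, N9, C5, C6. Two bonds form, the same in both: C5-C6 and C3-C4. No bond breaks. C6-C4 drops to a single bond, and the ylide's carbon-nitrogen triple bond stands as a double bond in the ring. The one group changed: formyl in the formyl member, cyclopropyl in the cyclopropyl member. It sits directly on C4 on both sides, so on an atom whose bonds change.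

A reaction energy is, for both members, the difference between the separate, relaxed molecules of the two sides, left-hand side subtracted from right-hand side; the same structures, those optimised in the gas phase, are used in both media; reaction energies are ranked with their signs, the more negative being the lower, and not ranked at 1.0 kcal/mol or less apart; the reaction energies compared are electronic ones, from the single level B3LYP-D3(BJ)/def2-SVP. The reaction energies in the gas phase are -65.7 kcal/mol (the formyl member) and -67.8 kcal/mol (the cyclopropyl member); the difference comes to 2.1 kcal/mol, and the lower value belongs to the cyclopropyl member. The formyl member's reaction energy in a conductor-like polarizable continuum model of acetonitrile amounts to -65.5 kcal/mol, the cyclopropyl member's to -67.5 kcal/mol, so that the cyclopropyl member lies 2.0 kcal/mol lower. Run the cyclopropyl member's reaction forwards and the formyl member's backwards, on paper: the energy of that exchange is the cyclopropyl member's reaction energy less the formyl member's. Putting the conductor-like model of acetonitrile in place of the gas phase shifts the formyl member's reaction energy by +0.2 kcal/mol and the cyclopropyl member's by +0.3 kcal/mol; the difference was -2.1 kcal/mol and becomes -2.0 kcal/mol: a change of 0.1 kcal/mol. In this class, where 149 pairs of 176 reactions are counted, the median sizes are 0.5 kcal/mol for the shift of a reaction energy and 0.4 kcal/mol for the change of a difference; in eight pairs out of ten the change stays at 0.6 kcal/mol or less; a lower member can be named in the gas phase in 115 pairs: in the conductor-like model of acetonitrile the same member is lower in 111, the other in none, and the call is too close in 4; this pair is part of that count. Given a further pair from this class, take the difference in the conductor-like model of acetonitrile to be its value in the gas phase: within 0.6 kcal/mol of that value eight times out of ten; in 111 of the 115 ranked pairs the lower member stays the same; for a single reaction energy the median shift is 0.5 kcal/mol, above the difference's 0.4 kcal/mol yet under two times that; the counts compare one setting with the other and give no verdict on the continuum model. For this pair the rule is off by 0.1 kcal/mol, a miss within the 0.6 kcal/mol that covers eight pairs in ten; the ranking is the same both times: the cyclopropyl member lies lower in the gas phase and in the conductor-like model of acetonitrile.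

How often such an estimate holds was counted on some computed cases of the class; for further cases it may hold less often.

The gas-phase reaction energies are better taken from ωB97M-V/def2-TZVP, which on the same geometries gives -72.7 kcal/mol for the formyl member and -74.5 kcal/mol for the cyclopropyl member.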